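The ethyl member: `CC/[CH:2]=[CH:9]/[CH2:1][O:8][C:3]#[N:4]>>CC[C@H:2]([CH:9]=[CH2:1])[N:4]=[C:3]=[O:8]`. The methoxymethyl member: `COC/[CH:2]=[CH:9]/[CH2:1][O:8][C:3]#[N:4]>>COC[C@H:2]([CH:9]=[CH2:1])[N:4]=[C:3]=[O:8]`.

Read from left to right, both reactions drawn here are of one class: each is a [3,3]-sigmatropic rearrangement of an allylic cyanate or thiocyanate to an isocyanate or isothiocyanate.

The single change between the two structures is the group on C2: the ethyl member carries an ethyl group there, and the methoxymethyl member carries a methoxymethyl group. Each molecule is an allylic cyanate: C2 is double-bonded to C9, C9 is joined to the methylene carbon C1, and C1 holds O8, which bears the cyano group made of C3 and N4. In both reactions N4-C2 forms and O8-C1 breaks. C9-C2 drops to a single bond, C1-C9 rises to a double bond, C3-O8 rises to a double bond, and N4-C3 drops to a double bond. At the transition state the reacting atoms form a ring of six atoms. The changed group sits directly on C2, an atom that gains a bond. Each product is an isocyanate: N4 now stands on C2, which also carries a vinyl group made of C9 and C1, beside the ethyl or methoxymethyl group.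

Both members' barriers are counted from the reactant at its lowest located minimum; each structure is optimised at B3LYP-D3(BJ)/def2-SVP, and the harmonic frequencies are computed on it at the same level; the barriers are given at B3LYP-D3(BJ)/def2-SVP, in the gas phase, all of them; two barriers that lie 1.0 kcal/mol or less apart count as too close to call; a free energy here means 298.15 K and an ideal gas at 1 atm for every molecule.

The ethyl member's barrier stands at 12.7 kcal/mol and the methoxymethyl member's at 14.8 kcal/mol in electronic energy, a gap of 2.1 kcal/mol with the ethyl member as the lower.

In free energy the barrier is 12.8 kcal/mol for the ethyl member and 13.8 kcal/mol for the methoxymethyl member; the gap, 1.0 kcal/mol, is too close to call.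

From electronic energy to free energy the ethyl member's barrier moves by +0.1 kcal/mol and the methoxymethyl member's by -1.0 kcal/mol; taken as the methoxymethyl member's barrier less the ethyl member's, the gap is +2.1 kcal/mol in electronic energy and +1.0 kcal/mol in free energy, a move of 1.1 kcal/mol.

For the 209 pairs counted in this class, which 152 reactions make up, the median size of a barrier's move is 0.6 kcal/mol, that of a gap's move 0.4 kcal/mol; 1.1 kcal/mol or less is the move of eight gaps in ten; the order that is called in electronic energy, in 143 pairs, stands in free energy in 127, is turned round in none and is too close to call in 16; this pair is among those counted.

As for a further pair of this class, the gap in free energy is estimated as the gap in electronic energy, plus or minus 1.1 kcal/mol in eight cases of ten; a single barrier moves further, though by less than twice as much: 0.6 kcal/mol in the median against 0.4 kcal/mol; these numbers are on the change of the kind of energy alone, not on how true the harmonic treatment is.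

This pair's own move of the gap, 1.1 kcal/mol, lies within the 1.1 kcal/mol that covers eight cases of ten; the ethyl member has the lower barrier in electronic energy; in free energy the two are too close to call.

How often such an estimate holds was counted on some computed cases of the class; for further cases it may hold less often.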